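Look at `C[C:4](C[C:8](N)([NH2:2])[CH2:6]O)=[O:1]` and ask yourself what you see first. The forecaster thought at once of a group transfer around a ring of atoms. It pictured a carbon fragment travelling where a hydrogen would usually travel.

Let us fix the drawn facts before we go on. The whole step is `C[C:4](C[C:8](N)([NH2:2])[CH2:6]O)=[O:1]>>[H]/[N:2]=[C:8](\N)C[C:4](C)([OH:1])[CH2:6]O`. C6 is the carbon of the hydroxymethyl group, and it sits on C8, the carbon that bears two amino groups. C4 is the carbonyl carbon and O1 its oxygen. Over the step C8-C6 breaks and C6-C4 forms. N2-H2 breaks and O1-H2 forms. The reacting atoms form a ring of six atoms at the saddle point. The product `[H]/[N:2]=[C:8](\N)C[C:4](C)([OH:1])[CH2:6]O` has a double bond drawn from C8 to N2 and a hydroxyl group on C4.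

How did the reasoning run from there? The forecaster argued that a saturated carbon should find it costly to carry two partial bonds at once, so the barrier was expected to be high. It reasoned that the two nitrogens on C8 would share the positive character that develops there, and that C8-C6 could loosen on that account. The forecaster judged the carbonyl group to be only a middling taker of the migrating carbon. What about the proton? The forecaster thought its hop from nitrogen to oxygen would be an easy motion, so H2 was expected to be close to O1 at the saddle point. The breaking carbon-carbon bond was expected to be stretched past bonding distance there. The forecaster concluded that breaking and forming in the carbon frame would both be about midway, so it expected a central transition state.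

Now to the calculation, and geometry comes before energy. Where is the migrating carbon when the path reaches its top? It starts from a C8-C6 distance of 1.54 Å at the reactant end of the path, and the optimised saddle point has a C8-C6 distance of 2.38 Å at the transition state. On this carbon-carbon separation, the forecast of 2.15 Å for C8-C6 came out 0.23 Å too short. On the other side of C6 you find a C6-C4 distance of 2.19 Å.

And where is the proton? The nitrogen end shows an N2-H2 distance of 1.02 Å at the reactant end of the path and then an N2-H2 distance of 1.05 Å at the transition state. Toward the oxygen the computed structure has an O1-H2 distance of 1.72 Å. The forecast of 1.25 Å for O1-H2 came out 0.47 Å too short.

Which motion carries the molecule over the top? The saddle point has a single imaginary frequency of 510i cm-1. Within that mode C6-C4 makes up 38% of the stretching of the four forming and breaking bonds in the imaginary mode, and C8-C6 makes up 35% of the stretching of the four forming and breaking bonds in the imaginary mode. For the proton's old bond, N2-H2 makes up 2% of the stretching of the four forming and breaking bonds in the imaginary mode.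

How high is the top? A word on conventions: what follows is electronic energy at ωB97M-V/def2-TZVP on geometries from B3LYP-D3(BJ)/def2-SVP in the gas phase wherever nothing else is named, with each barrier counted from the minimum at the reactant end of the path. The climb comes out as a barrier in electronic energy above the minimum at the reactant end of the path at ωB97M-V/def2-TZVP//B3LYP-D3(BJ)/def2-SVP in the gas phase that comes to 67.0 kcal/mol. For the height, then, the blind forecast of 44.0 kcal/mol for the barrier in electronic energy above the minimum at the reactant end of the path at ωB97M-V/def2-TZVP//B3LYP-D3(BJ)/def2-SVP in the gas phase came out 23.0 kcal/mol too low. The two ends of the path are separated by a reaction energy of -0.8 kcal/mol in electronic energy between the minima at the two ends of the path at ωB97M-V/def2-TZVP//B3LYP-D3(BJ)/def2-SVP in the gas phase.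

How far has each bond come at that point? You need one more convention: charges are IAO charges and bond orders are Wiberg bond orders in the IAO basis, at B3LYP-D3(BJ)/def2-SVP. For the bond that C6 leaves, C8-C6 has covered 73% of the way to its product bond order at the transition state. For the bond that C6 makes, C6-C4 has covered 38% of the way to its product bond order. At the proton, N2-H2 has covered 15% of the way to its product bond order, and O1-H2 has covered 12% of the way to its product bond order. As for the sequence, along the path C8-C6 changes before O1-H2, while along the path N2-H2 and O1-H2 change together. Do the charges move along with this? The migrating carbon goes from C6 with a charge of -0.04 e at the reactant end of the path to C6 with a charge of -0.22 e at the transition state. The oxygen goes from O1 with a charge of -0.41 e at the reactant end of the path to O1 with a charge of -0.55 e at the transition state. Averaging gives one figure for the whole set: on average the four forming and breaking bonds stand at 34% of their change in bond order. That brings you to the place of the saddle point on the path, where the blind forecast that the transition state would be central does not hold: the transition state is early.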